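Student: If I quote a barrier for this cycloaddition, how far does the number depend on the level named with it?

Tutor: Begin with the two molecules as drawn. The diene is `N#C[C:6]1=[CH:5]CC[CH:3]=[CH:9]1`, a six-membered ring. Its conjugated carbons run C3, C9, C6, C5, and the cyano group stands on C6, one of the two inner carbons. The ends C3 and C5 each carry one hydrogen, and the two methylene groups of the ring join them on the other side. The partner is `C=C[CH:8]=[O:2]`. Here the reacting pair is the carbonyl group, C8 and O2, and the vinyl group on C8 is still there in the product.

Now the bonds. C3-C8 forms and C5-O2 forms. C3-C9 drops to a single bond, C6-C5 drops to a single bond, and C8-O2 drops to a single bond. C9-C6 rises to a double bond, with the cyano group still on C6. The product `C=C[C@H]1O[C@H]2CC[C@@H]1C=C2C#N` is a bicycle with an oxygen bridge. At the saddle point the reacting atoms form a ring of six atoms, and the approach is exo.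

Before any energy, the convention: barriers are counted from the separated molecules; unless something else is named they are given in electronic energy, in the gas phase, at B3LYP-D3(BJ)/def2-SVP. The saddle point and the minima on both sides were optimised at that level, and every other level is a single point on those structures. What does each of the other levels do to the barrier? And what does the dispersion term do?

Take the levels by name, starting with the dispersion term itself: at B3LYP-D3(BJ)/def2-SVP, in electronic energy, the D3(BJ) dispersion term lowers the barrier, counted from the separated molecules, by 8.6 kcal/mol. Now the single points, one after another. Set against B3LYP-D3(BJ)/def2-SVP, B3LYP/6-31G(d)//B3LYP-D3(BJ)/def2-SVP raises the barrier, counted from the separated molecules, by 8.0 kcal/mol, both in electronic energy in the gas phase. With the dispersion term kept, set against B3LYP-D3(BJ)/def2-SVP, B3LYP-D3(BJ)/6-31G(d)//B3LYP-D3(BJ)/def2-SVP moves the barrier, counted from the separated molecules, by 0.6 kcal/mol, which counts as about the same, both in electronic energy in the gas phase. Next, set against B3LYP-D3(BJ)/def2-SVP, M06-2X/6-311+G(d,p)//B3LYP-D3(BJ)/def2-SVP raises the barrier, counted from the separated molecules, by 4.1 kcal/mol, both in electronic energy in the gas phase. Then, set against B3LYP-D3(BJ)/def2-SVP, ωB97X-D/def2-SVP//B3LYP-D3(BJ)/def2-SVP raises the barrier, counted from the separated molecules, by 4.4 kcal/mol, both in electronic energy in the gas phase.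

How high is the barrier itself at each of these levels? Side by side, keeping the structures of the saddle point and of the minima on both sides as B3LYP-D3(BJ)/def2-SVP gave them, the barrier in electronic energy above the separated molecules in the gas phase is 20.0 kcal/mol at B3LYP-D3(BJ)/def2-SVP, 28.0 kcal/mol at B3LYP/6-31G(d), 28.6 kcal/mol at B3LYP/def2-SVP, 19.4 kcal/mol at B3LYP-D3(BJ)/6-31G(d), 24.1 kcal/mol at M06-2X/6-311+G(d,p) and 24.4 kcal/mol at ωB97X-D/def2-SVP.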